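`CC/[CH:3]=[N+:6](/C)[O-:2].CO[CH:5]=[CH2:1]`

The bonds you have to make are C3-C1 and O2-C5 in `CC/[CH:3]=[N+:6](/C)[O-:2].CO[CH:5]=[CH2:1]>>CC[C@H:3]1[N:6](C)[O:2][C@@H:5](OC)[CH2:1]1`. Read the drawing from left to right. C3 carries the ethyl group and a hydrogen, N6 carries the methyl group and O2, and formally N6 is positive and O2 negative. In the other partner, C5 carries the methoxy group and C1 is the methylene end. And what has to give way? C3-N6 drops to a single bond, and C1-C5 drops to a single bond; as drawn, no bond breaks outright. The product has a ring of five atoms, C3, N6, O2, C5 and C1, and it carries no formal charges.

As drawn, from left to right, this step is a 1,3-dipolar cycloaddition of a nitrone to an alkene.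

Now look at the saddle point. There the reacting atoms form a ring of five atoms, and its shape is exo. Where does that structure come from? The saddle point and the minima on both sides were optimised at B3LYP-D3(BJ)/def2-SVP in gas phase, and every other level you meet in this case is a single point on those geometries. That leaves two questions open for you. How high is the barrier at each level? And how far does each number differ from the one at the level of the geometry?

Start with the level of the geometry itself. Unless something else is named, an energy here is an electronic energy at B3LYP-D3(BJ)/def2-SVP in the gas phase and a barrier is counted from the separated molecules. For this step the calculation gives a barrier that comes to 7.2 kcal/mol in electronic energy above the separated molecules at B3LYP-D3(BJ)/def2-SVP in the gas phase. And the step as a whole? It comes out with a reaction energy that comes to -32.5 kcal/mol in electronic energy between the separate, relaxed molecules of the two sides at B3LYP-D3(BJ)/def2-SVP in the gas phase.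

Now take B3LYP/6-31G(d), a new single point on the same structures. What do you get for the barrier? This single point delivers a barrier that comes to 14.7 kcal/mol in electronic energy above the separated molecules at B3LYP/6-31G(d)//B3LYP-D3(BJ)/def2-SVP in the gas phase. For the step as a whole it delivers a reaction energy that comes to -28.1 kcal/mol in electronic energy between the separate, relaxed molecules of the two sides at B3LYP/6-31G(d)//B3LYP-D3(BJ)/def2-SVP in the gas phase. From B3LYP-D3(BJ)/def2-SVP to B3LYP/6-31G(d)//B3LYP-D3(BJ)/def2-SVP the barrier, counted from the separated molecules, rises by 7.5 kcal/mol; both barriers are in electronic energy in the gas phase.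

Next, keep that basis set and change the functional, which brings you to M06-2X/6-31G(d). Here you find a barrier that comes to 9.3 kcal/mol in electronic energy above the separated molecules at M06-2X/6-31G(d)//B3LYP-D3(BJ)/def2-SVP in the gas phase. The two sides of the step stand at a reaction energy that comes to -42.2 kcal/mol in electronic energy between the separate, relaxed molecules of the two sides at M06-2X/6-31G(d)//B3LYP-D3(BJ)/def2-SVP in the gas phase. From B3LYP-D3(BJ)/def2-SVP to M06-2X/6-31G(d)//B3LYP-D3(BJ)/def2-SVP the barrier, counted from the separated molecules, rises by 2.1 kcal/mol; both barriers are in electronic energy in the gas phase.

One level remains, and it has another functional and another basis set: ωB97X-D/def2-TZVP. What does it say about the same saddle point? You read off a barrier that comes to 14.7 kcal/mol in electronic energy above the separated molecules at ωB97X-D/def2-TZVP//B3LYP-D3(BJ)/def2-SVP in the gas phase. For the whole step you read off a reaction energy that comes to -31.6 kcal/mol in electronic energy between the separate, relaxed molecules of the two sides at ωB97X-D/def2-TZVP//B3LYP-D3(BJ)/def2-SVP in the gas phase. From B3LYP-D3(BJ)/def2-SVP to ωB97X-D/def2-TZVP//B3LYP-D3(BJ)/def2-SVP the barrier, counted from the separated molecules, rises by 7.5 kcal/mol; both barriers are in electronic energy in the gas phase.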